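`O=C(C(F)(F)F)[C:4](CCC/[CH:1]=[CH:7]/[CH:3]=[CH2:2])=[CH2:5]`

Let us walk through this case together. Start at C4: what does it carry? It has a double bond to the methylene end C5, a trifluoroacetyl group whose carbonyl carbon sits directly on C4, and a chain of three methylene groups. Follow that chain and you arrive at C1, one end of a conjugated diene: C1 is double-bonded to C7, C7 is singly bonded to C3, and C3 is double-bonded to the terminal methylene carbon C2. So one molecule holds both a diene and an alkene, and the alkene bears the ketone. Here is the reaction as drawn: `O=C(C(F)(F)F)[C:4](CCC/[CH:1]=[CH:7]/[CH:3]=[CH2:2])=[CH2:5]>>O=C(C(F)(F)F)[C@:4]12CCC[C@@H:1]1[CH:7]=[CH:3][CH2:2][CH2:5]2`.

What can you read off from that? Count the ends. The diene ends in C1 and C2, and the alkene ends in C4 and C5. The product pairs them as C1 with C4 and C2 with C5, so this is an intramolecular cycloaddition. In the same step, C2-C5 forms and C1-C4 forms.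

Which rings come out? Take the carbons of the diene and the alkene, and you have a six-membered ring. Take the three methylene carbons of the chain with the two carbons at its ends, and you have a five-membered ring. The two rings are fused and share one bond, the new link between C1 and C4. What remains of the double bonds? The product keeps a single one, between C7 and C3, inside the six-membered ring. At the fusion, C4 now bears the trifluoroacetyl group and C1 bears its hydrogen, and both are stereocentres as drawn.

How high is the barrier to this closure?

No structure was relaxed in a solvent: each number there rests on single points at the gas-phase geometries and is set against the gas phase; energies are electronic, at B3LYP-D3(BJ)/def2-SVP, the barrier counted from the minimum at the reactant end of the path; 0.5 kcal/mol or less counts as about the same. For this ring closure the calculation gives a barrier of 17.5 kcal/mol in the gas phase. In acetonitrile the conductor-like model lowers the barrier by 0.6 kcal/mol and SMD lowers it by 0.8 kcal/mol. In toluene the conductor-like model lowers the barrier by 0.3 kcal/mol and SMD lowers it by 0.3 kcal/mol: both count as about the same as in the gas phase. Between the two solvents in the conductor-like model the barrier differs by 0.3 kcal/mol, which counts as about the same. By charge is meant the IAO charge. The labelled atoms as drawn are the diene carbons C1, C7, C3 and C2 and the alkene carbons C4 and C5: C2-C5 forms, C1-C4 forms, C3-C7 rises to a double bond, C2-C3 drops to a single bond, C7-C1 drops to a single bond and C5-C4 drops to a single bond. At the transition state the labelled atoms bear about as much charge, signs aside, as at the reactant end of the path. Take 100 steps computed alike whose labelled atoms bear about as much charge, signs aside, at the transition state: acetonitrile in the conductor-like model lowers the barrier in 46 of them, leaves it about the same in 36 and raises it in 18; this step is among the 46 with the lower barrier; in SMD acetonitrile lowers this step's barrier.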